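`C/C(c1ccc(O[C@@H](C)c2ccccc2)cc1)=[CH:3]\[C:4]([N:1]([CH:5](C)C)[CH:2](C)C)=[O:6]`

We start with the rings: a phenyl ring sits on a stereogenic carbon that also bears a methyl group, and from that carbon an ether oxygen leads to a benzene ring. At the opposite corner of the benzene ring hangs an alkene carbon bearing a methyl group, and its partner C3, which bears a hydrogen, leads on to the carbonyl carbon C4. Here is the whole molecule: `C/C(c1ccc(O[C@@H](C)c2ccccc2)cc1)=[CH:3]\[C:4]([N:1]([CH:5](C)C)[CH:2](C)C)=[O:6]`

OrbMol v2 (a neural network potential) produced the energies and coordinates. We put our finger on C4-N1, the bond joining the carbonyl carbon to the nitrogen. The step is a rotation around the bond from carbon to nitrogen in a tertiary amide. On the carbon end of this bond sit O6 and the alkene carbon C3, with the benzene ring beyond. On the nitrogen end sit a pair of isopropyl groups, attached through their methine carbons C2 and C5, each of which carries a pair of methyl groups. The stereogenic carbon and the phenyl ring lie far out along the chain, away from C4-N1.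

The drawing leaves several matters open. Which isopropyl group faces O6 when we begin, and which when we end? How do these groups pass O6 on the way over? Does C4-N1 stretch, and does N1 stay planar while the bond turns? Do C4-O6 and C3-C4 change their lengths at the top? Does anything else turn along with it? What does the crossing cost, and do the ends lie level?

The potential was built to copy ωB97M-V in def2-TZVPD. We read the shape first. At the outset C2 stands on the side of O6, and at the finish C5 does. The torsion angle O6-C4-N1-C2 is about 5° at the outset, 67° at the top and about 160° at the finish. At the outset the dihedral angle O6-C4-N1-C5 is about -170°, at the top -72°, at the finish about -5°. At the top C2 and C5 straddle the carbonyl plane and lean toward O6. C4-N1 goes from 1.36 Å through 1.44 Å at the top to 1.37 Å. The sum of the three bond angles at N1 moves from 360° through about 345° at the top to 358°. At the outset C4-O6 is 1.23 Å, at the top 1.21 Å, at the finish 1.23 Å. C4-C3 is 1.50 Å at the outset, 1.47 Å at the top and 1.49 Å at the finish. C3-C4 turns as well on the way, and a turn about N1-C5 comes with the motion.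

Now we turn to the energies on the board. The zero is the starting minimum, in gas-phase electronic energy, if nothing else is said. We climb to a saddle point 15.7 kcal/mol above the start in electronic energy and face a free energy barrier of 15.7 kcal/mol at 298 K (low modes after Grimme). One initial conformer underlies the barrier. The second minimum sits 1.5 kcal/mol above the first in electronic energy. In free energy at 298 K, end minus start is 2.0 kcal/mol. Our ledger also holds a barrier of 14.2 kcal/mol in electronic energy for the way back. Just one of the two ways over the top was computed.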